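What could the forecaster see, and what not? It saw two drawn reactants, the imine `[H]/[N:6]=[C:4](\C)C=C` and the amide `O=[C:8]([NH2:1])[CH3:3]`, and two drawn products, the amine `C=C[C:4](C)([NH2:6])[CH3:3]` and `O=[C:8]=[NH:1]`. It was told which bonds change. It saw no length, no bond order and no energy.

The drawings alone say this much. C3 is the methyl carbon of the amide, bonded to the carbonyl carbon C8. H1 sits on the amide nitrogen N1. In the products C3 is bonded to C4 and the former H1 to N6. So C3-C4 forms and H1-N6 forms, while C3-C8 breaks and N1-H1 breaks. The reacting atoms N1, H1, N6, C4, C3 and C8 make up a ring of six atoms at the transition state.

How high would the barrier be? The forecaster reasoned that handing a methyl group from one carbon to another would be the costly part of the step. It expected the exchange of the hydrogen between the two nitrogens to be cheap by comparison. The forecaster thought that C4 would add to the cost, since that carbon bears a methyl group and a vinyl group besides. It expected some attraction between the partners to take a little off the value. A very high barrier was what the forecaster concluded.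

Where would H1 be found at the saddle point? The forecaster argued that the imine nitrogen should take H1 readily, because this would make C4 a better receiver for the methyl group. It expected H1 to sit largely on N6 at the saddle point, at close to the normal length of such a bond. The distance from H1 to N1 should then be stretched to that of a weak contact. The forecaster judged that the step would cost energy and that the hydrogen would be essentially delivered, so it expected a late transition state.

The RGD1 data set reports no path followed from this saddle point at a DFT level; it assigned the saddle point to this reaction with a trained classifier. The saddle point and the energies are the set's: electronic energies at B3LYP-D3/TZVP in the gas phase, each side as the set optimised it, each molecule on its own. Ours, at B3LYP-D3(BJ)/def2-SVP on the set's geometries, are the bond orders (Wiberg, IAO basis) and the IAO charges.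

What has to be known about the hydrogen is its distance to each nitrogen. The optimised saddle point has H1-N6 measuring 1.03 Å at the transition state. On this new bond to nitrogen: the forecast of 1.05 Å for H1-N6 was 0.02 Å too long, which counts as a hit. The other side of the same hydrogen is the bond to the amide nitrogen, and here the geometry shows N1-H1 measuring 1.87 Å. The forecast of 1.75 Å for N1-H1 was 0.12 Å too short, which counts as a hit.

Lengths are one measure; what do the bond orders say of the same two bonds? They come out as a bond order of 0.79 for H1-N6 and a bond order of 0.11 for N1-H1. As shares of the whole change, H1-N6 stands at 85% of its change in bond order, and N1-H1 stands at 88% of its change in bond order.

And the methyl carbon, where is it between C8 and C4? The saddle point places C3-C8 measuring 2.11 Å and C3-C4 measuring 2.34 Å. The bond orders of the pair are a bond order of 0.38 for C3-C8 and a bond order of 0.35 for C3-C4. In shares, C3-C8 stands at 61% of its change in bond order, and C3-C4 stands at 36% of its change in bond order. How do the hydrogen's bonds stand against the carbon's? At the transition state, C3-C4 is less advanced than H1-N6, and N1-H1 is further along than C3-C8 at the transition state.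

One figure covers all four bonds: the four forming and breaking bonds have made 68% of their change in bond order on average at the transition state. As to where the saddle point lies between the two sides, the blind forecast that the transition state would be late holds: the transition state is late.

The energies remain. What separates the two sides is a 4.2 kcal/mol reaction energy. For the way back the data set has a 62.5 kcal/mol reverse barrier above the separate products. In the forward direction the calculation finds a barrier above the separate reactants that comes to 66.8 kcal/mol. Against that number, the blind forecast of 85.0 kcal/mol for the barrier was 18.2 kcal/mol too high.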